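At the reactant end of the path the bonds are those on the left of this scheme: `CC[C:7](=[C:6]=[O:1])[C:2](C)=[O:3].C[C:9]#[C:8]C>>CC[c:7]1[c:6](=[O:1])[c:8](C)[c:9](C)[o:3][c:2]1C`. On the left, `CC[C:7](=[C:6]=[O:1])[C:2](C)=[O:3]` carries C7, with its ethyl group, in a double bond to C6, and C6 in a double bond to O1. C7 is also joined to C2, which bears a methyl group and a double bond to O3. In `C[C:9]#[C:8]C` the triple bond joins C8 and C9, each with a methyl group.

The step drawn here, read from left to right, is a [4+2] cycloaddition of an alpha-oxoketene with an alkyne to a 4H-pyran-4-one.

Two bonds form: O3-C9 and C6-C8. Each joins an atom of the alpha-oxoketene to a carbon of the alkyne. On the left, C6 carries only C7 and O1, and O3 carries only C2. The other links of the new ring are already there: O3, C2, C7 and C6 stand in one chain, and C8 and C9 are bonded to each other. The ethyl group on C7 and the methyl groups on C2, C8 and C9 all stay in place on the right. The product `CCc1c(C)oc(C)c(C)c1=O` is a six-membered ring of five carbons and one oxygen. What the structures leave open concerns the path between these two ends.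

Energies and bond orders now enter. What follows is electronic energy at B3LYP-D3(BJ)/def2-SVP in the gas phase wherever nothing else is named, with each barrier counted from the complex of the two partners. Bond orders are Wiberg bond orders in the IAO basis. The atoms to watch are O3, C9, C6 and C8. In the calculation, 2% into the stretch of the path in which the bonds change, the electronic energy at B3LYP-D3(BJ)/def2-SVP in the gas phase stands at 14.1 kcal/mol above the complex of the two partners; O3-C9 is 2.59 Å long (bond order 0.02), C6-C8 is 2.44 Å long (0.10).

Where does the transition state lie? The transition state comes at 34% of the stretch of the path in which the bonds change. The climb to it comes out as a 21.1 kcal/mol barrier in electronic energy above the complex of the two partners at B3LYP-D3(BJ)/def2-SVP in the gas phase. Beside it stands a 26.7 kcal/mol barrier in electronic energy above the complex of the two partners at ωB97M-V/def2-TZVP//B3LYP-D3(BJ)/def2-SVP in the gas phase.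

How far have the two forming bonds come at that point? The two forming bonds have made 26% of their change in bond order at the transition state, on average: by that measure (under 40% early, over 60% late) it is early; where it lies on the way, in per cent of the stretch, is another measure.

Which of the two has come further? At the transition state, O3-C9 is less advanced than C6-C8.

Do O3-C9 and C6-C8 change together, or one after the other? Along the path O3-C9 lags behind C6-C8. C6-C8 is half changed at 39% of the stretch of the path in which the bonds change, and O3-C9 is half changed at 67% of that stretch. Along the path the bonds change in one stage.

The bonds to read again are C6-C8 and O3-C9. On the computed path, 74% into the stretch of the path in which the bonds change, the electronic energy at B3LYP-D3(BJ)/def2-SVP in the gas phase stands at 4.0 kcal/mol above the complex of the two partners; O3-C9 is 1.85 Å long (bond order 0.65), C6-C8 is 1.54 Å long (0.90). At 74% of that stretch the path is not yet at its end: the energy there lies 62.2 kcal/mol above the minimum at the product end of the path. For the whole path the calculation gives a -58.2 kcal/mol reaction energy in electronic energy between the minima at the two ends of the path at B3LYP-D3(BJ)/def2-SVP in the gas phase.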